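Notes to self, starting at the reacting atoms of `CC(=O)OCc1cc[c:3]([N+:9]#[C-:8])cc1>>CC(=O)OCc1cc[c:3]([C:8]#[N:9])cc1`: C3 is a carbon of a benzene ring, N9 is the atom bonded to it, and C8 is the terminal atom on N9.

The step drawn here, read from left to right, is a rearrangement of an isocyanide to a nitrile.

The reactant is a benzene ring with two groups at opposite ring positions. One is the isocyano group on C3: N9 holds a formal plus charge and is triple-bonded to C8, which holds a formal minus charge and has no further substituent. The other is an acetoxymethyl group: a methylene carbon on the ring, bonded to the single-bonded oxygen of an acetate ester, whose carbonyl carbon bears a methyl group. The two ring neighbours of C3 are unsubstituted ring carbons, each bearing one hydrogen. The product is a benzonitrile with the acetoxymethyl group at the opposite ring position. Its cyano group has C8 on the ring and N9 triple-bonded to C8. N9 is now the terminal atom, and neither atom holds a formal charge. New on the product side is the C3-C8 bond; gone is the C3-N9 bond. One bond forms, one breaks, and both are bonds of C3.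

A reaction energy is the difference between the reactant and the product, each at its lowest located minimum; electronic energies in the gas phase are used throughout; the geometries come from B3LYP-D3(BJ)/def2-SVP and stay the same at both levels.

For this step the calculation gives a reaction energy of -19.2 kcal/mol at B3LYP-D3(BJ)/def2-SVP and of -20.8 kcal/mol at B3LYP-D3(BJ)/def2-TZVP: the reaction energy shifts by -1.6 kcal/mol.

Among the 192 steps counted for this class, shifts run from -1.7 kcal/mol to -1.3 kcal/mol in eight cases of ten, with a median of -1.6 kcal/mol; this step is among those counted and lies inside that span.

On a further step of the class, the reaction energy at B3LYP-D3(BJ)/def2-TZVP is estimated as the one at B3LYP-D3(BJ)/def2-SVP less 1.6 kcal/mol; 0.3 kcal/mol is the margin (how far that span reaches from its median); the margin tells how well the one level can stand in for the other in this class, not how accurate either is.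

On this step -19.2 kcal/mol less 1.6 kcal/mol gives -20.8 kcal/mol, which is the value computed at B3LYP-D3(BJ)/def2-TZVP to the tenth.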